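On seeing `COC(=O)[N-:8][N+:6](C)=[CH2:5].CC(=O)O[CH:9]=[CH2:7]>>COC(=O)[N:8]1[N:6](C)[CH2:5][CH2:7][C@H:9]1OC(C)=O` the forecaster thought of two unequal new bonds.

The step drawn here, read from left to right, is a 1,3-dipolar cycloaddition of an azomethine imine to an alkene.

I read the drawing before anything else. Partner A is `[CH2:5]=[N+:6](C)[N-:8]C(=O)OC`, which bears C5, N6 and N8, and partner B is `[CH2:7]=[CH:9]OC(C)=O`, which bears C7 and C9. I take partner A atom by atom. C5 is a methylene carbon, doubly bonded to N6. N6 carries the positive charge and a methyl group. N8 carries the negative charge and a methoxycarbonyl group. Partner B is shorter. C7 is the terminal methylene carbon. C9 is its double-bonded neighbour, and it carries the acetoxy group. Two bonds must form: C5-C7 and N8-C9. C5-N6 drops to a single bond. C7-C9 drops to a single bond. The drawn product holds a five-membered ring. The transition state I am after is the exo one. That settles the drawing, and I commit to it.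

Now the reasoning from the structures alone. The forecaster reasoned that C5 should be the electrophilic end of the dipole. N8 should be the nucleophilic end. The forecaster thought the neighbouring carbonyl would temper the charge on N8. On partner B, the acetoxy oxygen should donate into the alkene. That would make C7 electron-rich and C9 electron-poor. The forecaster concluded that C5 should pair with C7. It expected C5-C7 to be clearly shorter than N8-C9 at the transition state. Then the height of the climb. The forecaster judged the dipole to be reactive toward partner B. It assumed that the carbonyl group would dampen N8 only mildly. The forecaster reasoned from this to a figure for the barrier above the separated molecules. Last, the place of the saddle point on the path. The forecaster pictured both forming bonds as still long there. It expected the ring to be far from its final geometry. It thought the energy released on closing the ring would pull the saddle point toward the reactants. It concluded that the transition state would be early.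

I leave the reasoning there and open the calculation. I want the shape of the path before anything else. The path runs in one stage.

Energies come next, and I need their convention. Energies are given in electronic energy at ωB97M-V/def2-TZVP//B3LYP-D3(BJ)/def2-SVP in the gas phase and a barrier is counted from the separated molecules, unless something else is named. I begin with the two ends of the path. They stand apart by a -55.7 kcal/mol reaction energy at ωB97M-V/def2-TZVP//B3LYP-D3(BJ)/def2-SVP in the gas phase, in electronic energy, between the separate, relaxed molecules of the two sides. Now the climb between them. The calculation arrives at a 4.4 kcal/mol barrier at ωB97M-V/def2-TZVP//B3LYP-D3(BJ)/def2-SVP in the gas phase, in electronic energy, above the separated molecules. The blind forecast of 15.0 kcal/mol for the barrier in electronic energy above the separated molecules at ωB97M-V/def2-TZVP//B3LYP-D3(BJ)/def2-SVP in the gas phase lies 10.6 kcal/mol over the calculated value.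

What does each partner pay at the saddle point? I split it into its costs. The electronic distortion energy of partner A at B3LYP-D3(BJ)/def2-SVP in the gas phase, 10.2 kcal/mol, is larger than that of partner B, 6.6 kcal/mol. Against these costs stands an electronic interaction energy of -18.7 kcal/mol between the two distorted partners at the transition state at B3LYP-D3(BJ)/def2-SVP in the gas phase. I note that and move on.

Then the orbitals, one partner at a time. Partner A has the HOMO of partner A at -6.0 eV at B3LYP-D3(BJ)/def2-SVP and the LUMO of partner A at -1.6 eV at B3LYP-D3(BJ)/def2-SVP. Partner B has the HOMO of partner B at -7.0 eV at B3LYP-D3(BJ)/def2-SVP and the LUMO of partner B at -0.5 eV at B3LYP-D3(BJ)/def2-SVP. I cross them over. The gap from the HOMO of partner A to the LUMO of partner B at B3LYP-D3(BJ)/def2-SVP, 5.6 eV, and the gap from the HOMO of partner B to the LUMO of partner A at B3LYP-D3(BJ)/def2-SVP, 5.4 eV, are about the same.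

Now the geometry of the saddle point, one new bond at a time. The carbon-carbon contact comes out as C5-C7 at 2.21 Å at the transition state. The forecast of 2.15 Å for C5-C7 is 0.06 Å shorter than the calculated value and counts as a hit. I go to the other end of the ring. The carbon-nitrogen contact comes out as N8-C9 at 2.34 Å. The forecast of 2.45 Å for N8-C9 is 0.11 Å longer than the calculated value and counts as a hit. I need a yardstick for these two distances. The closed ring supplies it, with C5-C7 at 1.54 Å at the product end of the path and N8-C9 at 1.45 Å.

Distances alone leave me wanting a second measure, and I choose bond orders. By bond order is meant the Wiberg bond order in the IAO basis, by charge the IAO charge, at B3LYP-D3(BJ)/def2-SVP. The saddle point carries a bond order of 0.36 for C5-C7 at the transition state and a bond order of 0.23 for N8-C9. The two bonds drawn double in the partners stand at a bond order of 1.41 for C5-N6 and a bond order of 1.54 for C7-C9. I turn these into progress. C5-C7 has covered 36% of the way to its product bond order. Likewise, N8-C9 has covered 23% of the way to its product bond order. The two forming bonds have made 29% of their change in bond order on average. Beside that I note a synchronicity of 0.79 at the transition state.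

Where on the path does the saddle point sit? The blind forecast that the transition state would be early holds: the transition state is early.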